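How high is the barrier for one amide to carry its nitrogen substituents round the carbonyl carbon? The case under discussion is `[NH:2]([c:6]1c(C#N)c2CCCCc2s1)[C:3](/[CH:4]=[CH:1]/c1ccc(cc1)O)=[O:7]`. No bond forms or breaks: this is a turn about the carbon-nitrogen bond in an N-aryl amide. The axis is C3-N2, and each end bears two partners. C3 holds the carbonyl oxygen O7 and the alkene carbon C4; C4 is joined by a double bond to C1, which carries a phenol ring with its hydroxyl opposite the point of attachment. N2 holds the hydrogen H2 and C6, a carbon of a thiophene ring. That thiophene is fused to a saturated carbocycle and bears a nitrile on the carbon next to C6, which places the cyano group beside the amide nitrogen. OrbMol v2 (a neural network potential) gave both energies and geometries.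

The drawing settles the connections and leaves the motion open. Which atoms change sides of the carbonyl? How far does C3-N2 stretch on the way, and does N2 keep its flat shape? Does the thiophene ring stay still on its own bond to N2, and does the alkene arm take part through C3-C4?

The torsions answer the first question. C6 and H2 trade places: C6 is on the side of O7 in the form it leaves, H2 in the form it reaches. At the saddle point the torsion O7-C3-N2-H2 comes to 71°; it is about 180° in the form it leaves and about -5° in the form it reaches. In the form it leaves the dihedral angle O7-C3-N2-C6 is about 0°, at the transition state -57°, in the form it reaches about -175°. At the saddle point C6 and H2 straddle the carbonyl plane and lean toward O7. The axis and its nitrogen end come next. C3-N2 is 1.38 Å in the form it leaves, 1.47 Å at the transition state and 1.39 Å in the form it reaches. The angle sum at N2 is 360° in the form it leaves, about 335° in the transition structure and 359° in the form it reaches. A turn about C6-N2 comes with the motion. The alkene arm on the carbonyl side completes the picture. C3-C4 is 1.48 Å in the form it leaves, 1.46 Å at the saddle and 1.48 Å in the form it reaches. The departure from flat about C3-C4 is about 0° in the form it leaves, about 5° at the saddle point and about 0° in the form it reaches. Only one of the two ways over the top was followed.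

The energies now return to the opening question. Numbers mean gas-phase electronic energy, measured from the starting minimum, unless noted. The motion requires a climb of 18.1 kcal/mol in electronic energy to the saddle point, alongside a barrier of 17.8 kcal/mol in free energy at 298 K, low modes after Grimme. The path was traced from a single starting conformer. Counted from the start, the final form is 6.0 kcal/mol higher in electronic energy. In free energy at 298 K the end lies at 5.7 kcal/mol against the start. The final form faces a return barrier of 12.1 kcal/mol in electronic energy. The potential was fitted to ωB97M-V/def2-TZVPD.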